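The forecaster's first thought on seeing `C=[CH:5][O:3]C` and `C=C(C)[CH:2]=[CH2:4]` was that a single bond would have to be exchanged against a double bond within a small ring of reacting atoms. The forecaster reasoned that such an exchange has an unfavourable orbital arrangement and that nothing catalyses it, so the barrier should be very high. It reasoned that the bond to be broken should be a strong one, because its carbon is unsaturated and the oxygen lone pair conjugates with the vinyl group. That conjugation was expected to be given up at the transition state, and the diene's own conjugation was expected to go with it. Some relief was expected from the oxygen lone pair, which could begin to bond to its new carbon while the old bond is still partly intact. The forecaster thought that the breaking bond would be substantially stretched and that the new bond to oxygen would still be long. The forecaster judged both bonds to stand near the middle of their change, and it reasoned that a very high barrier with a moderate release of energy should mean a central transition state.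

What do the drawn structures fix before any number is asked for? C2-C5 forms, C4-O3 forms, and O3-C5 breaks. C2-C4, drawn double in the diene, drops to a single bond in the product `C=C(C)[CH:2]([CH2:4][O:3]C)[CH:5]=C`. The four reacting atoms make a ring of four atoms at the transition state.

The RGD1 data set reports no path followed from this saddle point at a DFT level; it assigned the saddle point to this reaction with a trained classifier. The saddle point and the energies are the set's: electronic energies at B3LYP-D3/TZVP in the gas phase, each side as the set optimised it, each molecule on its own. Ours, at B3LYP-D3(BJ)/def2-SVP on the set's geometries, are the bond orders (Wiberg, IAO basis) and the IAO charges.

What has to be known about the bond from oxygen to the diene's terminal carbon? The optimised saddle point has C4-O3 measuring 1.69 Å at the transition state. On that distance, the forecast of 2.05 Å for C4-O3 is 0.36 Å longer than the calculated value. And how long is the bond that is given up? The same structure shows O3-C5 measuring 1.60 Å. The forecast of 1.95 Å for O3-C5 is 0.35 Å longer than the calculated value. The third side of the ring is carbon to carbon, with C2-C5 measuring 2.00 Å.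

Lengths alone do not tell how much bonding there is, and bond orders are the thing to ask for next. The analysis yields a C4-O3 bond order of 0.60 and an O3-C5 bond order of 0.67. For the diene's own bond it yields a C2-C4 bond order of 1.19. As shares of the whole change: C2-C5 has made 48% of its change in bond order, C4-O3 has made 62% of its change in bond order, and O3-C5 has made 37% of its change in bond order. On average the three forming and breaking bonds stand at 49% of their change in bond order. Where does that place the saddle point between the two sides? The blind forecast that the transition state would be central holds: this is a central transition state.

What remains is the energy. For the reaction as a whole the calculation gives a reaction energy that comes to -11.6 kcal/mol. The way back has a reverse barrier above the product that comes to 79.9 kcal/mol. How high is the forward climb? The computed answer is a barrier above the separate reactants that comes to 68.4 kcal/mol. Against this figure, the blind forecast of 86.0 kcal/mol for the barrier lies 17.6 kcal/mol over the calculated value.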